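A: Start with the drawing: `C[Si](C)(C)[C:2](/[CH:9]=[CH:6]\[CH:3]=[CH:8]/[CH:4]=[CH2:11])=[CH2:7]>>C[Si](C)(C)/[C:2]1=[CH:9]/[CH:6]=[CH:3]\[CH:8]=[CH:4]/[CH2:11][CH2:7]1`. A trimethylsilyl group sits on C2, directly next to the methylene end C7. The other methylene end, C11, stands beside C4, which bears only hydrogen.

B: What has to change between the two sides?

A: C11-C7 forms. The open chain becomes an eight-membered ring. C2-C7 drops to a single bond, and so do C6-C9, C8-C3 and C11-C4. C9-C2, C3-C6 and C4-C8 each rise to a double bond.

B: What kind of step is this?

A: The step drawn here, read from left to right, is an 8 pi electrocyclic ring closure of an octatetraene. The barrier is counted from the lowest conformer of the tetraene; the reactant end of the computed path is a coiled form of the chain that lies above that conformer, so a height counted from that end is smaller and is not the barrier of the reaction.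

B: Then take the saddle point. How far apart are the two methylene ends there, and how far has the new bond come?

A: For the bonding, bond orders are Wiberg bond orders in the IAO basis and charges are IAO charges, at B3LYP-D3(BJ)/def2-SVP. The optimised saddle point has a C11-C7 distance of 2.36 Å at the transition state, and the closed ring has a C11-C7 distance of 1.53 Å at the product end of the path. The new bond shows a bond order of 0.28 for C11-C7 at the transition state, and C11-C7 has covered 23% of the way to its product bond order.

B: Does the end carrying the silyl group look different from the other end of the chain?

A: Beside the silyl group, the calculation has a bond order of 1.56 for C2-C7 and a bond order of 1.29 for C9-C2. At the other end, the same structure has a bond order of 1.58 for C11-C4 and a bond order of 1.31 for C4-C8.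

B: Does either methylene end take up charge on the way?

A: C11 carries a charge of -0.26 e on C11 at the reactant end of the path and a charge of -0.25 e on C11 at the transition state. C7 carries a charge of -0.24 e on C7 at the reactant end of the path and a charge of -0.23 e on C7 at the transition state.

B: Where between reactant and product does that place the saddle point?

A: On the computed path, the transition state is early.

B: How high is the climb?

A: For the energies, here the level is ωB97M-V/def2-TZVP//B3LYP-D3(BJ)/def2-SVP in the gas phase, energies are told in free energy (harmonic, 1 M) and a barrier is measured from the reactant at its lowest located minimum, save where something else is named. The calculation gives a barrier of 16.8 kcal/mol at ωB97M-V/def2-TZVP//B3LYP-D3(BJ)/def2-SVP in the gas phase, in free energy (harmonic, 1 M), above the reactant at its lowest located minimum.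

B: And where does the step end?

A: It ends at the ring `C[Si](C)(C)/C1=C/C=C\C=C/CC1`, with a -11.3 kcal/mol reaction energy at ωB97M-V/def2-TZVP//B3LYP-D3(BJ)/def2-SVP in the gas phase, in free energy (harmonic, 1 M), between the reactant and the product, each at its lowest located minimum.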